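`N[C:8](=[O:7])[N:9]1[CH2:13][CH2:2]1>>N[C:8]1=[N+:9]([CH2-:2])[CH2:13][O:7]1` is the first reaction. `C[C@@H:10]1[O:4]C=N[CH2:1]1>>C[C-:10]=[O+:4]/C=N\[CH3:1]` is the second reaction. Which has the higher barrier, the carboxamide on a three-membered ring that rearranges its ring atoms or the methyl-bearing five-membered ring that opens while a hydrogen shifts from carbon to carbon, and is the gap between them the same in electronic energy and in free energy?

I take nothing about either of them on trust. I go through each drawing atom by atom.

Start with the first reaction. Its reactant is `N[C:8](=[O:7])[N:9]1[CH2:13][CH2:2]1`. The molecule holds a three-membered ring made of one nitrogen and two methylene carbons. In labels the ring atoms are N9, C13 and C2. N9 carries the carbonyl carbon C8, whose oxygen is O7, and C8 also carries an unlabelled amino group. A carbonyl group with nitrogen on both sides is a urea, here with one of its nitrogens tied into the ring; seen from the ring, the substituent is a carboxamide group. Look at the charges: every atom of this reactant is drawn neutral. Count the hydrogens: two on the amino group, two on C13, two on C2. That makes six bonds to hydrogen.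

Now its product, `N[C:8]1=[N+:9]([CH2-:2])[CH2:13][O:7]1`. One bond forms and one breaks. O7-C13 forms: the carbonyl oxygen is joined to a ring methylene. C13-C2 breaks: the carbon-carbon bond of the old ring is lost. C8-O7 drops to a single bond, and the oxygen now has two carbon neighbours. The ring of the product has four members: a carbon, a nitrogen, a methylene carbon and an oxygen. In labels it runs C8, N9, C13, O7. C2 stays on N9 but stands outside the ring, a methylene end drawn with a negative formal charge. N9 is drawn with a positive formal charge and with a double bond to the carbon that bears the amino group. Go through the hydrogens again: each of the six sits on the atom on which it began.

Turn to the second reaction. Its reactant is `C[C@@H:10]1[O:4]C=N[CH2:1]1`. Here the ring has five members: one oxygen, one nitrogen and three carbons. Going round from C10 one meets O4, then an unlabelled carbon with one hydrogen, then an unlabelled nitrogen doubly bonded to that carbon, then the methylene C1, which is joined back to C10. C10 carries a methyl group and the hydrogen H10, and it is drawn with a defined configuration. Every atom is drawn neutral. Count the hydrogens: three on the methyl group, H10 on C10, two on C1, one on the carbon between oxygen and nitrogen. That makes seven bonds to hydrogen.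

Its product is `C[C-:10]=[O+:4]/C=N\[CH3:1]`. C10-C1 breaks, and the ring is gone: what remains is an open chain. C10-H10 breaks and C1-H10 forms. The hydrogen goes from one carbon to the carbon that was its neighbour, and C1 ends up a methyl group on nitrogen. C10-O4 rises to a double bond. C10 keeps its methyl group, has no hydrogen left and is drawn with a negative formal charge; O4 is drawn with a positive one. The carbon-nitrogen double bond stands on both sides of the arrow.

Where are the two alike? Each starts from one neutral ring compound that holds oxygen and nitrogen. Each breaks a carbon-carbon bond of its ring. Each ends in one molecule drawn with a pair of formal charges, the negative one on a carbon and the positive one on the atom beside it. Where do they part? The carboxamide trades one ring for another, while the methyl-bearing ring ends up a chain. The new bond of the carboxamide runs from oxygen to carbon; the new bond of the other runs from carbon to hydrogen. One bond breaks in the first reaction, two in the second. Ring sizes and substituents differ too, an amino group here and a methyl group there.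

Read off the two drawings, one or more of the bonds that form or break in the second reaction end at a hydrogen atom, in the first reaction none does; both start from one molecule and end as one.

The level is ωB97M-V/def2-TZVP on geometries from B3LYP-D3(BJ)/def2-SVP in the gas phase throughout; each barrier is counted from the minimum at the reactant end of the path. A frequency calculation at B3LYP-D3(BJ)/def2-SVP gives the zero-point and thermal terms; the temperature is 298.15 K. The barrier of the first reaction, kind by kind, in kcal/mol: 84.7 (electronic energy), 81.0 (with zero-point energy), 81.5 (enthalpy), 80.6 (free energy, harmonic, 1 atm), 80.5 (free energy, low modes after Grimme, 1 M). The barrier of the second reaction, kind by kind, in kcal/mol: 89.4 (electronic energy), 84.1 (with zero-point energy), 84.3 (enthalpy), 84.1 (free energy, harmonic, 1 atm), 83.9 (free energy, low modes after Grimme, 1 M). Moving the standard state from 1 atm to 1 M leaves both free-energy barriers as they are: in each reaction one species goes in and one saddle point comes out. The low modes' treatment after Grimme moves the first reaction's barrier by -0.1 and the second's by -0.2 kcal/mol in the last step, apart from the standard state.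

One drawing moves a hydrogen and the other keeps every hydrogen in place; in the calculation with zero-point energy the second reaction's barrier changes by -5.3 and the first reaction's by -3.7 kcal/mol: the lower step, by 1.6 kcal/mol, is the second reaction's. For the bonds to hydrogen counted off the two drawings, above 2,500 cm-1 the first reaction has six modes in the reactant and six at the saddle point, the second seven and six; in both the first count equals the number of bonds to hydrogen atoms; in the second reaction one bond to hydrogen breaks, C10-H10, and one such mode is missing at the saddle point; in the first reaction none breaks and none is missing. Where C10-H10 breaks in the hydrogen shift, the first reaction's zero-point step has -0.2 from the modes above 2,500 cm-1 and -3.5 kcal/mol from all other modes together, the second's -4.5 and -0.8 kcal/mol: the part of the modes above 2,500 cm-1 is the lower in the second reaction, by 4.3 kcal/mol. In the pair drawn here, a ring rearrangement beside a hydrogen shift with ring opening, the zero-point step is the lower where a hydrogen is among the atoms whose bonds form or break, as in 79 of 100 pairs of this kind. The modes above 2,500 cm-1 are the stretches of the bonds to hydrogen; in the second reaction the hydrogen whose bond breaks has no such stretch at the saddle point, and that stretch's zero-point energy comes off the barrier. For the carboxamide whose three-membered ring turns into a four-membered one, among the 5,257 reactions from one molecule with no hydrogen among the atoms whose bonds form or break the zero-point step has a median of -1.9 and its first and last tenth at -3.3 and -0.8 kcal/mol: the first reaction's, -3.7 kcal/mol, lies below the first. Turning to the methyl-bearing ring whose hydrogen goes to the neighbouring carbon, the second reaction's zero-point step, -5.3 kcal/mol, lies below the first tenth of the 830 reactions from one molecule, where a hydrogen goes from carbon to carbon: median -3.7, first and last tenth -5.2 and -2.7 kcal/mol. With the carboxamide's change of ring on one side and the hydrogen shift with ring opening on the other, in electronic energy the second reaction's barrier is the higher by 4.7 kcal/mol, in free energy (low modes after Grimme, 1 M) by 3.4 kcal/mol: the gap has shrunk by 1.3 kcal/mol.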